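Question: how high is the barrier for the transfer of two hydrogen atoms from `CNC=O` to `C=C=N`, and what does the transition state look like?

The forecaster could see the drawn structures, the bonds that change, the level of theory and the medium. It could see no energy, no bond length and no bond order from the calculation. The drawn reaction is `N=[C:9]=[CH2:1].O=C[NH:2][CH3:3]>>[H]/N=[CH:9]\[CH3:1].O=C[N:2]=[CH2:3]`. In the naming used below, partner A is `[CH3:3][NH:2]C=O`, which bears N2, C3, H3 and H2, and partner B is `[CH2:1]=[C:9]=N`, which bears C1 and C9. Read off the structures, C1-H3 forms and C9-H2 forms, while H3-C3 breaks and H2-N2 breaks. The products are `[H]/N=[CH:9]\[CH3:1]` and `[CH2:3]=[N:2]C=O`. The reacting atoms C1, C9, H2, N2, C3 and H3 make a ring of six atoms at the transition state.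

The forecaster reasoned that the barrier would be governed by the bonds to be given up. It thought that the methyl carbon-hydrogen bond would be costly to break because it should be strong and lacking in acidity. It reasoned that cleaving the nitrogen-hydrogen bond of the amide should cost the nitrogen lone pair its delocalization into the carbonyl group. The forecaster argued that the cumulated double bonds of the other molecule would compensate only in part. From an overall balance that it expected to be close to even, the forecaster concluded that the barrier should lie in the range it thought usual for thermal hydrogen transfers of this type.

On geometry, the forecaster assumed that the nitrogen-hydrogen bond would be the more polar and, mistakenly, the weaker of the two breaking bonds (in this amide it is the stronger), so that H2 should travel further than H3 by the saddle point. It therefore expected H2 to stand somewhat past the midpoint between N2 and C9. Because the carbon-to-carbon transfer should trail and the energetics should be balanced, the forecaster judged that the transition state as a whole would be central.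

Now to the computed geometry, starting with H2. At the start of the path the optimised structure has H2-N2 measuring 1.02 Å at the reactant end of the path, and the saddle point has H2-N2 measuring 1.16 Å at the transition state. For this breaking bond, the forecast of 1.22 Å for H2-N2 is 0.06 Å longer than the calculated value and counts as a hit. On the other side of H2, the calculation finds C9-H2 measuring 1.52 Å, to be set beside C9-H2 measuring 1.10 Å at the product end of the path. The blind forecast of 1.35 Å for C9-H2 at the transition state is 0.17 Å shorter than the calculated value. H2 is still nearer to N2 than to C9, so the guess that it would stand past the midpoint does not hold.

The second hydrogen, H3, is located by C1-H3 measuring 1.26 Å and H3-C3 measuring 1.54 Å. The mode that carries the system over the saddle point has a single imaginary frequency of 1270i cm-1.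

How far have the bonds come? A word on definitions: charges are IAO charges and bond orders are Wiberg bond orders in the IAO basis, at B3LYP-D3(BJ)/def2-SVP. For the pair around H3, C1-H3 has made 66% of its change in bond order at the transition state, and H3-C3 has made 66% of its change in bond order. For the pair around H2, C9-H2 has made 31% of its change in bond order, and H2-N2 has made 29% of its change in bond order. Between the two forming bonds, at the transition state, C9-H2 is less advanced than C1-H3. The forecaster's guess that H2 would travel further than H3, with the carbon-to-carbon transfer trailing, does not hold. Over all four, the four forming and breaking bonds have made 48% of their change in bond order on average at the transition state, and the structure shows a synchronicity of 0.75 at the transition state. Regarding the position on the path, the blind forecast that the transition state would be central holds: this is a central transition state.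

The energies remain, and their convention is this: what follows is electronic energy at ωB97M-V/def2-TZVP on geometries from B3LYP-D3(BJ)/def2-SVP in the gas phase wherever nothing else is named, with each barrier counted from the separated molecules. The two sides of the reaction are separated by a reaction energy in electronic energy between the separate, relaxed molecules of the two sides at ωB97M-V/def2-TZVP//B3LYP-D3(BJ)/def2-SVP in the gas phase that comes to 6.7 kcal/mol. At this level the reaction is more uphill than the nearly even balance that the forecaster expected. Splitting the climb into parts at the level of the geometry, the 57.3 kcal/mol of electronic energy to distort partner A, the 28.8 kcal/mol of electronic energy to distort partner B and the electronic interaction energy of -31.8 kcal/mol between them add up to the barrier of 54.3 kcal/mol in electronic energy above the separated molecules at B3LYP-D3(BJ)/def2-SVP in the gas phase. The answer to the question of height is a 65.8 kcal/mol barrier in electronic energy above the separated molecules at ωB97M-V/def2-TZVP//B3LYP-D3(BJ)/def2-SVP in the gas phase. Against that number, the blind forecast of 40.0 kcal/mol for the barrier in electronic energy above the separated molecules at ωB97M-V/def2-TZVP//B3LYP-D3(BJ)/def2-SVP in the gas phase lies 25.8 kcal/mol under the calculated value.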